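The bonds that have to be broken and made carry their atom labels in the reaction as drawn: `COC(=O)c1ccc([C@:3]2(C)[CH2:9][C:4](=O)[O:2]2)cc1>>COC(=O)c1ccc([C:3](C)=[CH2:9])cc1.O=[C:4]=[O:2]`. The step drawn here, read from left to right, is a loss of carbon dioxide from a beta-lactone ([2+2] cycloreversion to an alkene). The reactant, `COC(=O)c1ccc([C@:3]2(C)[CH2:9][C:4](=O)[O:2]2)cc1`, contains a four-membered ring of three carbon atoms and one oxygen atom. Within that ring, C3 is joined to C9 and O2, while C4 is joined to C9 and O2. C4 also carries a carbonyl oxygen outside the ring, an atom without a label, and this carbonyl group and O2 make up the lactone linkage. C3 is a stereocentre: beyond its two ring bonds, it bears a methyl group and a benzene ring, and the position para to C3 on that benzene ring holds a methyl ester. C9 is a methylene carbon with two hydrogens. Two bonds are gone on the product side, C9-C4 and C3-O2, and these lie on opposite edges of the ring. No pair of atoms unbonded in the reactant becomes bonded in the products. Instead, C9-C3 rises to a double bond, and O2-C4 rises to a double bond. One molecule thereby gives two. The first product, `[CH2:9]=[C:3](C)c1ccc(C(=O)OC)cc1`, is an alkene in which C3 bears the methyl group and the benzene ring, and C9 is a methylene end. With two hydrogens on C9, neither alkene carbon is a stereocentre. The second product, `O=[C:4]=[O:2]`, is carbon dioxide, with C4 as its central atom, doubly bonded to O2 and to the carbonyl oxygen of the lactone.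

A reaction energy is the difference between the separate, relaxed molecules of the two sides; the comparison is of electronic energies in the gas phase; both levels are run on one set of geometries, from B3LYP-D3(BJ)/def2-SVP. This step's reaction energy reads -8.7 kcal/mol at B3LYP-D3(BJ)/def2-SVP and -14.3 kcal/mol at B3LYP-D3(BJ)/def2-TZVP; the shift is -5.6 kcal/mol. For this class (172 counted steps), the same change of level shifts the reaction energy by -6.0 kcal/mol in the median, by -6.7 kcal/mol to -5.1 kcal/mol in eight of ten; this step, one of those counted, lies inside that span. As to a further step of the class, its reaction energy at B3LYP-D3(BJ)/def2-SVP less 6.0 kcal/mol stands for the one at B3LYP-D3(BJ)/def2-TZVP, usually to within 0.9 kcal/mol, as far as that span reaches from the median; that margin is on the change of level alone. Worked on this step, -8.7 kcal/mol less 6.0 kcal/mol makes -14.7 kcal/mol; the value computed at B3LYP-D3(BJ)/def2-TZVP is -14.3 kcal/mol; the difference, 0.4 kcal/mol, is inside the margin; taken over unchanged, the value at B3LYP-D3(BJ)/def2-SVP would lie 5.6 kcal/mol from the one at B3LYP-D3(BJ)/def2-TZVP.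

How often such an estimate holds was counted on some computed cases of the class; for further cases it may hold less often.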